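The question is how high the barrier of this step stands and which choices fix that number.

In the reaction `CC/[CH:9]=[N+:7](/C)[O-:8].C1CC1[CH:3]=[CH2:6]>>CC[C@@H:9]1[N:7](C)[O:8][CH2:6][C@@H:3]1C1CC1`, C9 carries an ethyl group and a hydrogen and is doubly bonded to N7. N7 carries a methyl group and O8, with a positive formal charge on N7 and a negative one on O8. On the other partner, C3 carries a cyclopropyl group and is doubly bonded to the terminal methylene carbon C6. The step drawn here, read from left to right, is a 1,3-dipolar cycloaddition of a nitrone to an alkene. Reading across the arrow, C9-C3 forms, O8-C6 forms, C9-N7 drops to a single bond and C3-C6 drops to a single bond. The product `CC[C@H:9]1[C@@H:3](C2CC2)[CH2:6][O:8][N:7]1C` is a five-membered ring of C9, N7, O8, C6 and C3. The transition state is the exo one.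

The forecaster judged the ethyl-bearing nitrone to be a moderately reactive dipole. The forecaster reasoned that the cyclopropyl group would be only a weak donor. Building the ring beside that group should push the barrier slightly upward, and the loss of the dipole's delocalization should do the same. The forecaster argued that trading two pi bonds for two sigma bonds would make the step strongly exothermic in electronic energy. The nitrone's lost stabilization and mild eclipsing in the new ring should temper that gain.

Here the level is ωB97M-V/def2-TZVP//B3LYP-D3(BJ)/def2-SVP in the gas phase, energies are told in electronic energy and a barrier is measured from the separated molecules, save where something else is named. The calculation arrives at a barrier of 17.6 kcal/mol in electronic energy above the separated molecules at ωB97M-V/def2-TZVP//B3LYP-D3(BJ)/def2-SVP in the gas phase. The blind forecast of 15.0 kcal/mol for the barrier in electronic energy above the separated molecules at ωB97M-V/def2-TZVP//B3LYP-D3(BJ)/def2-SVP in the gas phase turned out 2.6 kcal/mol too low.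

The kind of energy comes next. Zero-point vibration gives a barrier of 19.1 kcal/mol in electronic energy with zero-point energy above the separated molecules at ωB97M-V/def2-TZVP//B3LYP-D3(BJ)/def2-SVP in the gas phase. Enthalpy brings a barrier of 18.3 kcal/mol in enthalpy above the separated molecules at ωB97M-V/def2-TZVP//B3LYP-D3(BJ)/def2-SVP in the gas phase. The step to free energy yields a barrier of 32.2 kcal/mol in free energy (harmonic, 1 atm) above the separated molecules at ωB97M-V/def2-TZVP//B3LYP-D3(BJ)/def2-SVP in the gas phase. The Grimme treatment of the low modes gives a barrier of 32.7 kcal/mol in free energy (low modes after Grimme, 1 atm) above the separated molecules at ωB97M-V/def2-TZVP//B3LYP-D3(BJ)/def2-SVP in the gas phase.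

The standard state for a dissolved species is a set concentration of each molecule, in place of a set gas pressure. On that footing the saddle point has a barrier of 30.3 kcal/mol in free energy (harmonic, 1 M) above the separated molecules at ωB97M-V/def2-TZVP//B3LYP-D3(BJ)/def2-SVP in the gas phase. The same footing with the Grimme treatment yields a barrier of 30.8 kcal/mol in free energy (low modes after Grimme, 1 M) above the separated molecules at ωB97M-V/def2-TZVP//B3LYP-D3(BJ)/def2-SVP in the gas phase.

The starting point of the count is the remaining choice. The two partners can also be taken as a complex, and the climb from there is a barrier of 23.1 kcal/mol in electronic energy above the complex of the two partners at ωB97M-V/def2-TZVP//B3LYP-D3(BJ)/def2-SVP in the gas phase. The same zero in free energy gives a barrier of 26.9 kcal/mol in free energy (harmonic, 1 M) above the complex of the two partners at ωB97M-V/def2-TZVP//B3LYP-D3(BJ)/def2-SVP in the gas phase.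

Now the far end of the step. The two sides have a -29.8 kcal/mol reaction energy in electronic energy between the separate, relaxed molecules of the two sides at ωB97M-V/def2-TZVP//B3LYP-D3(BJ)/def2-SVP in the gas phase. The blind forecast of -26.0 kcal/mol for the reaction energy in electronic energy between the separate, relaxed molecules of the two sides at ωB97M-V/def2-TZVP//B3LYP-D3(BJ)/def2-SVP in the gas phase turned out 3.8 kcal/mol too high. The path has a -24.3 kcal/mol reaction energy in electronic energy between the minima at the two ends of the path at ωB97M-V/def2-TZVP//B3LYP-D3(BJ)/def2-SVP in the gas phase. The path also has a -18.2 kcal/mol reaction energy in electronic energy between the minima at the two ends of the path at B3LYP-D3(BJ)/def2-SVP in the gas phase.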